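Start at the reactant end of the path, before any bond has started to change, with the reaction as drawn: `CO[C:9](C)=[C:7]=O.C1CC1[CH:6]=[O:1]>>CO[C@:9]1(C)[C:7](=O)[O:1][C@@H:6]1C1CC1`. As drawn, from left to right, this step is a [2+2] cycloaddition of a ketene with a carbonyl compound to a beta-lactone.

At this end there are two separate molecules. The ketene, `CO[C:9](C)=[C:7]=O`, has C9 double-bonded to C7, and C7 double-bonded to its oxygen. C7 carries nothing else. C9 carries two groups, a methoxy group and a methyl group, and no hydrogen. The other molecule, `[O:1]=[CH:6]C1CC1`, is an aldehyde: C6 is double-bonded to O1 and carries one hydrogen and a cyclopropyl group. That group is a three-membered carbon ring, joined to C6 through one of its ring carbons.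

Reading across the two drawings, the atoms pair off in a simple way. C9 of the ketene meets C6 of the aldehyde, and a new bond C9-C6 forms, carbon to carbon. C7 meets O1, and a new bond C7-O1 forms, carbon to oxygen. Those are the two bonds that form. Each molecule also gives up one bond of a double bond: C9-C7 drops to a single bond, and C6-O1 drops to a single bond. The ketene's own oxygen stands outside this list of changes. It stays double-bonded to C7 and becomes the carbonyl oxygen of the lactone.

Walk round the product and you pass C9, C7, O1 and C6 and come back to C9, a ring of four atoms. Every group stays on the atom where it started. C9 now holds the methoxy group, the methyl group, C7 and C6. C6 holds its hydrogen, the cyclopropyl group, O1 and C9. Both of these carbons are drawn with a defined configuration, and they are neighbours in the ring, so the product is written as one stereoisomer with two adjacent stereocentres. The cyclopropyl ring is drawn the same at both ends of the reaction, and so are the methoxy and methyl groups. What I want from the path is where the saddle point lies between these two ends.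

Counted from the complex of the two partners, the energies are electronic, at B3LYP-D3(BJ)/def2-SVP in the gas phase; how far a bond has come is measured by the share made of its change in Wiberg bond order from end to end of the path. 18.0 kcal/mol is the barrier, -31.8 kcal/mol the reaction energy. The saddle point has C9-C6 at 2.43 Å (bond order 0.20) and C7-O1 at 1.87 Å (bond order 0.36). On the mean the two forming bonds have come 28% of their way at the saddle point; the 342 steps of its class computed alike show a median of 34%, eight of ten between 29% and 41%: this step lies at the lower edge of that span, within a point of its end. Halved at the median of their reaction energies, -30.7 kcal/mol, these steps show a median of 32% at the saddle points of the more downhill half and of 36% in the other half: 4 points apart, the more downhill half the less far along, but step by step the tie is weak (a correlation of +0.33 between reaction energy and progress; under +0.50): in this class the two halves do not part clearly; this step is of the more downhill half. Its class beside two others computed alike, in the order of their median reaction energies; each gives that median and the median of how far the bonds have come at the saddle points: a retro-Diels-Alder loss of dinitrogen from the bicyclic adduct of an azine and an alkene, 196 steps: -35.2 kcal/mol, 39%; this step's class, 342 steps: -30.7 kcal/mol, 34%; a [2+2] cycloreversion of a cyclobutanone to a ketene and an alkene, 32 steps: +22.7 kcal/mol, 52%. In this step's class the bonds have come within 7 points of the class's median in eight of ten or more of the steps: so much to allow for on a next step of the class.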